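`C/[C:9]([CH:7]=O)=[C:2](\C)[NH2:1]`

The bonds to be made and broken, N1-C7, C9-C7 and C2-N1, can be read off this reaction: `C/[C:9]([CH:7]=O)=[C:2](\C)[NH2:1]>>C[C:9]#[C:2]C.O=[CH:7][NH2:1]`.

The steps classed with this one are steps that start from one molecule, taken from a public data set and computed anew; they share one pattern of bonds with it: a carbon-nitrogen bond forms, a carbon-carbon bond breaks, a carbon-nitrogen bond breaks and a carbon-carbon double bond becomes a triple bond. Membership goes by the changing bonds and by which of them share an atom, not by what else the molecule bears; the largest member has 10 non-hydrogen atoms.

The reactant is one open-chain molecule with a carbon-carbon double bond between C2 and C9. C2 bears a methyl group and the amino nitrogen N1, which carries two hydrogens. C9 bears another methyl group and the aldehyde carbon C7, which carries one hydrogen and a doubly bonded oxygen. As drawn, the two methyl groups stand on one side of the double bond, and N1 and C7 stand on the other. The four reacting atoms lie in a chain, N1, C2, C9, C7, so the new bond N1-C7 joins the two ends of that chain. The two bonds that break each start at one end of the double bond: C2-N1 at C2, C9-C7 at C9. At the saddle point the reacting atoms N1, C2, C9 and C7 form a ring of four atoms. One molecule gives two. One product is formamide, `[NH2:1][CH:7]=O`, in which C7 now bears N1, its hydrogen and its oxygen. The other is dimethylacetylene, `C[C:9]#[C:2]C`, in which C2 and C9 are joined by a triple bond and each bears one methyl group and nothing else.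

In this class one molecule passes through the saddle point; its barriers here are measured from the minimum at the reactant end of the path, at B3LYP-D3(BJ)/def2-SVP, on that level's own geometries and harmonic frequencies, the gas ideal at 1 atm, 298.15 K. From electronic to Gibbs free energy a barrier adds three changes: zero-point energy, thermal enthalpy, and entropy times minus the temperature. This step's barrier: 79.7 kcal/mol in electronic energy, 78.4 kcal/mol in free energy; the correction is -1.3 kcal/mol. Counted over 50 of the class's steps, the correction has a median of -2.6 kcal/mol; the middle four fifths reach from -4.0 kcal/mol to -1.3 kcal/mol; the step told here lies at the upper end of that range. With 2.6 kcal/mol taken off, the electronic barrier met the barrier in free energy within 1.4 kcal/mol in at least four of five counted steps; the same serves for a further step of the class. For this step the median correction gives 77.1 kcal/mol, the computed barrier 78.4 kcal/mol: a gap of 1.3 kcal/mol, inside the margin.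

How often such an estimate holds was counted on some computed cases of the class; for further cases it may hold less often.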